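The pentafluorophenyl member: `C/[N:5]=[N+:1](\C)[N-:2]c1c(F)c(F)c(F)c(F)c1F.Cl[C:7]#[CH:3]>>C[N:5]1[N:1](C)[N:2](c2c(F)c(F)c(F)c(F)c2F)[C:7](Cl)=[CH:3]1`

The trifluoroacetyl member: `C/[N:5]=[N+:1](\C)[N-:2]C(=O)C(F)(F)F.Cl[C:7]#[CH:3]>>C[N:5]1[N:1](C)[N:2](C(=O)C(F)(F)F)[C:7](Cl)=[CH:3]1`

The pair shown is made of two reactions of a single class: from left to right as drawn, a 1,3-dipolar cycloaddition of an azimine to an alkyne each time.

The pentafluorophenyl member and the trifluoroacetyl member both start from the same alkyne, with chlorine on C7 and hydrogen on C3, and from a chain of three nitrogens, N5, N1 and N2, with a methyl group on N5 and another on N1. Each right-hand side is one molecule, a five-membered ring of N5, N1, N2, C7 and C3. Two bonds are new there: N5-C3 and N2-C7. N5-N1 is a double bond on the left-hand side and a single bond on the right-hand side. C3-C7 is a triple bond on the left-hand side and a double bond in the ring. The formal charges of the left-hand side, plus on N1 and minus on N2, are gone on the right-hand side.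

The one group that is changed stands on N2, on both sides of each reaction. In the pentafluorophenyl member, N2 carries a benzene ring with five fluorines, bonded through the one ring carbon that has no fluorine. In the trifluoroacetyl member, N2 carries a carbonyl carbon, which also holds a carbon with three fluorines. N2 is one of the atoms whose bonds change. That puts the group directly on such an atom: at the end of the chain on the left-hand side, and on the ring nitrogen between N1 and C7 on the right-hand side.

For both members the reaction energy is taken between the separate, relaxed molecules of the two sides, right-hand side less left-hand side; the level B3LYP-D3(BJ)/def2-SVP and electronic energy are common to the four reaction energies; a difference of 1.0 kcal/mol or less is too close to call; above that, the lower reaction energy is the more negative or less positive one; in the solvent model no structure is relaxed again: reactants and products stand as optimised in the gas phase.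

For the reaction energy in the gas phase the calculation returns -59.0 kcal/mol for the pentafluorophenyl member and -65.7 kcal/mol for the trifluoroacetyl member, so that the trifluoroacetyl member lies 6.7 kcal/mol lower.

The pentafluorophenyl member's reaction energy in a conductor-like polarizable continuum model of acetonitrile amounts to -53.2 kcal/mol, the trifluoroacetyl member's to -57.4 kcal/mol: a difference of 4.2 kcal/mol, and the trifluoroacetyl member lies lower.

The difference, the trifluoroacetyl member's reaction energy less the pentafluorophenyl member's, is what a formal exchange would cost or give: the trifluoroacetyl member's reaction forwards together with the pentafluorophenyl member's backwards.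

Putting the conductor-like model of acetonitrile in place of the gas phase shifts the pentafluorophenyl member's reaction energy by +5.8 kcal/mol and the trifluoroacetyl member's by +8.3 kcal/mol; that takes the difference from -6.7 kcal/mol to -4.2 kcal/mol: a change of 2.5 kcal/mol.

For 570 pairs from 377 reactions of the class, by size, reaction energies shift by 6.7 kcal/mol in the median and differences change by 1.4 kcal/mol; eight in ten differences change by no more than 3.1 kcal/mol; 447 pairs can be ranked in the gas phase, and in the conductor-like model of acetonitrile the ranking is unchanged in 399, reversed in 4 and lost, as too close, in 44; this pair was itself counted.

Given a further pair from this class, take the difference as it stands in the gas phase and use that value in the conductor-like model of acetonitrile: eight pairs out of ten stay within 3.1 kcal/mol; in 399 of the 447 ranked pairs the lower member stays the same; for a single reaction energy the median shift is 6.7 kcal/mol, two times the difference's 1.4 kcal/mol or more; the counts compare one setting with the other and give no verdict on the continuum model.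

This pair's own difference changes by 2.5 kcal/mol between the two settings, within the rule's 3.1 kcal/mol; the ranking is the same both times: the trifluoroacetyl member lies lower in the gas phase and in the conductor-like model of acetonitrile.

How often such an estimate holds was counted on some computed cases of the class; for further cases it may hold less often.

With the geometries unchanged, a better level, ωB97M-V/def2-TZVP, gives gas-phase reaction energies of -58.0 kcal/mol for the pentafluorophenyl member and -63.2 kcal/mol for the trifluoroacetyl member.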